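`C[N+:3](C)([O-:7])[CH2:1]/[CH:6]=[CH:4]/c1ccc(F)cc1`

The nitrogen N3 of the reactant `C[N+:3](C)([O-:7])[CH2:1]/[CH:6]=[CH:4]/c1ccc(F)cc1` carries a formal positive charge, two methyl groups, the oxygen O7 with a formal negative charge, and the methylene carbon C1. C1 is bonded to C6, and C6 is joined by a double bond, drawn trans, to C4, which bears a hydrogen and a para-fluorophenyl group. The product is drawn as `C[N:3](C)[O:7][C@H:4](c1ccc(F)cc1)[CH:6]=[CH2:1]`. As drawn, from left to right, this step is a [2,3]-Meisenheimer rearrangement of an allylic amine oxide. O7, N3, C1, C6 and C4 make up an unbranched chain of five atoms, with O7 and C4 at its two ends. Across the step, C4-O7 forms and C1-N3 breaks. In the same step, C6-C1 rises to a double bond and C4-C6 drops to a single bond. In the product, C4 is a stereocentre bearing O7, a hydrogen, the para-fluorophenyl group and a vinyl group made of C6 and C1, and both N3 and O7 are neutral. Geometries from B3LYP-D3(BJ)/def2-SVP; on them electronic energies in the gas phase, barriers from the reactant at its lowest located minimum. At B3LYP-D3(BJ)/def2-SVP this step's barrier is 9.4 kcal/mol, at B3LYP-D3(BJ)/def2-TZVP 11.8 kcal/mol: a move by +2.4 kcal/mol. The class's own record, 33 steps computed alike: a median move of +2.4 kcal/mol, eight of ten from +1.1 kcal/mol to +3.2 kcal/mol: this step lies inside that span. For a next step of this class computed alike, add the class's median to its barrier at B3LYP-D3(BJ)/def2-SVP and allow 1.3 kcal/mol either way for the barrier at B3LYP-D3(BJ)/def2-TZVP: of the steps counted, eight of ten or more bear that out. With nothing added this step's barriers at B3LYP-D3(BJ)/def2-SVP and at B3LYP-D3(BJ)/def2-TZVP lie 2.4 kcal/mol apart; adding the median gives 11.8 kcal/mol and leaves 0.0 kcal/mol: within the allowance. This step is one of the 33 steps counted. This step's barrier is better taken from ωB97M-V/def2-TZVP, which on the same geometries gives 20.5 kcal/mol.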